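The reactant side shows a three-carbon chain: a methyl group, a middle carbon bearing a hydroxyl group, and a methylene end bearing a hydroperoxy group. The whole change is `C[CH:2]([OH:9])[CH2:8][O:3]O>>C[CH:2]([O:3]O)[CH2:8][OH:9]`. The two oxygen substituents exchange their carbons: C2-O3 and C8-O9 form, C2-O9 and C8-O3 break, and the reacting atoms make a ring of four atoms at the transition state.

The IAO charges on the labelled atoms, at B3LYP-D3(BJ)/def2-SVP, in e, each at the reactant end of the path, at the transition state and at the product end: C2 0.10, 0.13, 0.10; O9 -0.54, -0.60, -0.53; C8 -0.04, -0.01, -0.04; O3 -0.23, -0.40, -0.24. O3 is the inner oxygen of the hydroperoxy group, bonded to the methylene carbon C8 on one side and to the outer peroxide oxygen on the other; at the transition state O3 is more negative than at the reactant end of the path, by 0.17 e, and than at the product end, by 0.16 e. Taken together, the labelled atoms bear more charge, whatever its sign, at the transition state than at either end of the path.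

Again reactant end, transition state, product end of the path: the Wiberg orders (IAO basis, at B3LYP-D3(BJ)/def2-SVP) of the bonds that change: C2-O3 0.03, 0.28, 0.94; C8-O9 0.04, 0.48, 0.98; C2-O9 0.96, 0.41, 0.04; C8-O3 0.96, 0.34, 0.03. C8-O3 is the bond that holds the hydroperoxy group on the methylene end, and C2-O3 is the bond that ties the same oxygen to the methyl-bearing carbon in the product; of the bonds that form or break, C8-O3, which breaks, has come furthest at the transition state, 67% of its change in bond order, and C2-O3, which forms, least, 28%. A synchronicity of 1 would mean that the bonds that form or break (C2-O3, C8-O9, C2-O9 and C8-O3) have all gone through the same share of their change in bond order at the transition state; it is 0.83. Both of these bonds end at the peroxide oxygen O3, which passes from one carbon of the chain to its neighbour. Reactant end of the path, transition state, product end: in that order, the sum of the Wiberg orders of the changing bonds that end at one atom: O3 (C2-O3 and C8-O3): 0.99, 0.62, 0.97, the transition state's the lowest of the three. Of every 100 labelled atoms, in the steps computed for this set as this one was, that have two or more changing bonds and are more negative at the transition state than at either end of the path, the sum of these bonds' orders is lowest at the transition state, by 0.10 or more against both ends, in 95, neither lowest nor highest by that much in 5, and highest in 0; O3 is one of the 95 with the lowest sum at the transition state.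

For the exchange of the hydroxyl and hydroperoxy groups across the bond between C2 and C8, the calculation finds a barrier in electronic energy above the minimum at the reactant end of the path at ωB97M-V/def2-TZVP//B3LYP-D3(BJ)/def2-SVP in the gas phase that comes to 83.4 kcal/mol.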